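The problem as set: for the rearrangement `C[CH:2]([C:3](=O)[O:8]O)[NH2:4]>>C[CH:2]([O:8]O)[C:3](=O)[NH2:4]`, how high is the barrier above the reactant, and which of the two forming bonds, C3-N4 or C2-O8, is further along at the transition state? The convention of the answer is this. The energies are electronic energies at B3LYP-D3/TZVP in the gas phase, each side as the set optimised it: the energies and the saddle point come from the RGD1 data set, which assigned the saddle point to this reaction with a trained classifier and reports no path followed from it at a DFT level. Ours are the bond orders (Wiberg, IAO basis) and the IAO charges, at B3LYP-D3(BJ)/def2-SVP on the set's geometries.

The solution begins with the drawn structures. In the reactant the amino nitrogen N4 is bonded to C2, and the peroxy oxygen O8 is bonded to the carbonyl carbon C3. In the product the two groups have exchanged their carbons. C3-N4 forms and C2-O8 forms, while C3-O8 breaks and C2-N4 breaks. The reacting atoms C2, C3, N4 and O8 make up a ring of four atoms at the saddle point.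

What kind of transition state should this be? The forecaster pictured both migrating groups as partly bonded to two carbons at once. It reasoned that the carbonyl carbon would have to give up double-bond character for a while, and that the peroxy oxygen would be a poor bridging partner. The forecaster concluded that the barrier should be very high. It also thought that the breaking bonds would be stretched without being very long, and that C3-O8 would be the shorter of the two.

On the height, the calculation gives a barrier of 74.0 kcal/mol above the reactant. On this energy: the blind forecast of 58.0 kcal/mol for the barrier lies 16.0 kcal/mol under the calculated value. The balance between the two sides is a -4.5 kcal/mol reaction energy. The back reaction has a reverse barrier above the product that comes to 78.5 kcal/mol.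

Next come the breaking bonds, for which the calculated saddle point has C3-O8 at 1.55 Å at the transition state and C2-N4 at 2.20 Å. On the carbonyl side: the forecast of 1.95 Å for C3-O8 is 0.40 Å longer than the calculated value. On the amine side: the forecast of 2.05 Å for C2-N4 is 0.15 Å shorter than the calculated value and counts as a hit.

What remains is how far each forming bond has come. In shares of the change in bond order, C3-N4 has made 71% of its change in bond order, and C2-O8 has made 18% of its change in bond order. In the bond orders themselves, the bond order of C2-O8 at the transition state, 0.19, is smaller than that of C3-N4, 0.89.

The answer: a barrier of 74.0 kcal/mol above the reactant at B3LYP-D3/TZVP; C3-N4 further along than C2-O8 at the transition state.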